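`N[C:6]1(N)[CH:8]=[N:1][CH:3]=[CH:2]1`

A: Start with the ring of atoms in which the bonds change: N1, C3, C2, C6 and C8. In `N[C:6]1(N)[CH:8]=[N:1][CH:3]=[CH:2]1` these five atoms are the ring itself, and C6 carries two amino groups.
B: And the product?
A: `N[C:6](N)=[CH:2][CH:3]=[N+:1]=[CH-:8]`, an open chain. C6-C8 breaks. That is the one bond that is lost, and no new bond is made.
B: What happens to the remaining ring bonds as drawn?
A: C6-C2 rises to a double bond. C2-C3 drops to a single bond. C3-N1 rises to a double bond. N1 ends with a formal positive charge and C8 with a formal negative one, while both amino groups stay on C6.
B: At the saddle point, are the reacting atoms still arranged as a ring?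
A: Yes, a ring of five atoms. The saddle point and the minima on both sides were optimised at B3LYP-D3(BJ)/def2-SVP; every other level is a single point on those structures.
B: Then the questions. How high is the barrier at the level of the geometries? How far does that number move at the other levels? And what does the dispersion term do?
A: The convention comes before any number: energies are given in electronic energy at B3LYP-D3(BJ)/def2-SVP in the gas phase, unless something else is named, and a barrier is counted from the minimum at the reactant end of the path.
B: Go on with the barrier.
A: The ring opening has a barrier in electronic energy above the minimum at the reactant end of the path at B3LYP-D3(BJ)/def2-SVP in the gas phase that comes to 36.6 kcal/mol.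
B: And the product end of the path?
A: For the open chain the calculation finds a reaction energy in electronic energy between the minima at the two ends of the path at B3LYP-D3(BJ)/def2-SVP in the gas phase that comes to 17.4 kcal/mol.
B: Now take away the dispersion term.
A: Then the step shows a barrier in electronic energy above the minimum at the reactant end of the path at B3LYP/def2-SVP//B3LYP-D3(BJ)/def2-SVP in the gas phase that comes to 36.8 kcal/mol.
B: Which amounts to what?
A: At B3LYP-D3(BJ)/def2-SVP, in electronic energy, the D3(BJ) dispersion term moves the barrier, counted from the minimum at the reactant end of the path, by 0.3 kcal/mol, which counts as about the same.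
B: Next level.
A: There the single points yield a barrier in electronic energy above the minimum at the reactant end of the path at M06-2X/def2-TZVP//B3LYP-D3(BJ)/def2-SVP in the gas phase that comes to 44.7 kcal/mol, beside a reaction energy in electronic energy between the minima at the two ends of the path at M06-2X/def2-TZVP//B3LYP-D3(BJ)/def2-SVP in the gas phase that comes to 24.7 kcal/mol.
B: The shift against the starting level?
A: Going from B3LYP-D3(BJ)/def2-SVP to M06-2X/def2-TZVP//B3LYP-D3(BJ)/def2-SVP, in electronic energy in the gas phase, raises the barrier, counted from the minimum at the reactant end of the path, by 8.1 kcal/mol.
B: One level remains.
A: It brings a barrier in electronic energy above the minimum at the reactant end of the path at ωB97M-V/def2-TZVP//B3LYP-D3(BJ)/def2-SVP in the gas phase that comes to 45.7 kcal/mol, and for the open chain a reaction energy in electronic energy between the minima at the two ends of the path at ωB97M-V/def2-TZVP//B3LYP-D3(BJ)/def2-SVP in the gas phase that comes to 28.7 kcal/mol.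
B: And its shift?
A: Going from B3LYP-D3(BJ)/def2-SVP to ωB97M-V/def2-TZVP//B3LYP-D3(BJ)/def2-SVP, in electronic energy in the gas phase, raises the barrier, counted from the minimum at the reactant end of the path, by 9.1 kcal/mol.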